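Take the step `C/[CH:4]=[CH:6]/[CH-:2][N+:1](c1cccc(Cl)c1)=[CH2:7]>>C[C@@H:4]1[CH2:7][N:1](c2cccc(Cl)c2)[CH:2]=[CH:6]1` and look at the bonds that have to be made and broken. You find one new bond, C7-C4, which forms between the methylene end on N1 and C4, the carbon that carries the methyl group. What else changes? N1-C7 drops to a single bond and C6-C4 drops to a single bond, while C2-C6 rises to a double bond. Does any drawn bond break outright? None does. Count the atoms of the ring in the product and you get five: N1, C7, C4, C6 and C2. The formal charges of the reactant, plus on N1 and minus on C2, are gone in the product, and the chlorophenyl group stays on N1 throughout.

The step drawn here, read from left to right, is a 1,5-electrocyclisation of a C-vinyl azomethine ylide.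

The saddle point and the minima on both sides were optimised at B3LYP-D3(BJ)/def2-SVP in the gas phase, and every other level you meet today is a single point on those geometries. Two questions stand open. How high is the barrier to closing C7-C4? And how much does that number differ from level to level?

One convention comes before any energy: what follows is electronic energy at B3LYP-D3(BJ)/def2-SVP in the gas phase, with each barrier counted from the reactant at its lowest located minimum, wherever nothing else is named. Start with the level of the geometries, where the calculation gives a 9.0 kcal/mol barrier at B3LYP-D3(BJ)/def2-SVP in the gas phase, in electronic energy, above the reactant at its lowest located minimum. What does a single point with another basis set give? It gives a 9.4 kcal/mol barrier at B3LYP-D3(BJ)/def2-TZVP//B3LYP-D3(BJ)/def2-SVP in the gas phase, in electronic energy, above the reactant at its lowest located minimum. The next single point keeps that basis set and swaps the functional, and there the step shows a 7.5 kcal/mol barrier at ωB97M-V/def2-TZVP//B3LYP-D3(BJ)/def2-SVP in the gas phase, in electronic energy, above the reactant at its lowest located minimum.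

And the energy from reactant to product? Take the levels in the same order. The geometry's own level has a -42.7 kcal/mol reaction energy at B3LYP-D3(BJ)/def2-SVP in the gas phase, in electronic energy, between the reactant and the product, each at its lowest located minimum. Next comes a -40.1 kcal/mol reaction energy at B3LYP-D3(BJ)/def2-TZVP//B3LYP-D3(BJ)/def2-SVP in the gas phase, in electronic energy, between the reactant and the product, each at its lowest located minimum. Then comes a -49.9 kcal/mol reaction energy at ωB97M-V/def2-TZVP//B3LYP-D3(BJ)/def2-SVP in the gas phase, in electronic energy, between the reactant and the product, each at its lowest located minimum.

Now go back to the barrier and set each single point against the geometry's own level. What is the shift for the first one? With B3LYP-D3(BJ)/def2-SVP as the reference, B3LYP-D3(BJ)/def2-TZVP//B3LYP-D3(BJ)/def2-SVP moves the barrier, counted from the reactant at its lowest located minimum, by no more than 0.4 kcal/mol, in electronic energy in the gas phase: the two values count as about the same. And for the second one? With B3LYP-D3(BJ)/def2-SVP as the reference, ωB97M-V/def2-TZVP//B3LYP-D3(BJ)/def2-SVP gives a barrier, counted from the reactant at its lowest located minimum, that is 1.5 kcal/mol lower, in electronic energy in the gas phase.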